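Can you take me through `N[C:8](O)=[O:5].C[CH:7]=[C:3](O)O>>C[CH:7]1[O:5][C:8](N)(O)[C:3]1(O)O`, from the drawing to its barrier?

Gladly, and we start with the groups that the drawing puts on the reacting atoms. The first molecule is carbamic acid: C8 bears an amino group and a hydroxyl group and is double-bonded to O5. The second is an alkene with a pair of hydroxyl groups at one end: C3 bears both of them and is double-bonded to C7, and C7 bears a methyl group and one hydrogen. The class of this step gathers steps that start from two molecules, drawn from a public data set and recomputed at one level, in each of which, as here, a carbon-carbon bond forms, a carbon-oxygen bond forms, a carbon-carbon double bond becomes a single bond and a carbon-oxygen double bond becomes a single bond. Of a structure only the changing bonds, and which of them have an atom in common, decide on membership; 10 non-hydrogen atoms is the largest member's size.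

Now the changes, between labelled atoms. Two bonds form, and both link one molecule to the other. C3-C8 forms, joining the carbon with the hydroxyl pair to the carbon of the acid. C7-O5 forms, joining the methyl-bearing carbon to the carbonyl oxygen of the acid. In the same step C3-C7 drops to a single bond, and C8-O5 drops to a single bond. At the saddle point the reacting atoms C3, C8, O5 and C7 form a ring. The product `C[CH:7]1[O:5][C:8](N)(O)[C:3]1(O)O` holds a new ring of one oxygen and three carbons, which carries the amino group and one hydroxyl group on C8, two hydroxyl groups on C3, and the methyl group on C7.

B3LYP-D3(BJ)/def2-SVP for energies, geometries and harmonic frequencies alike, ideal gases at 298.15 K and 1 atm each; in this class two molecules meet at the saddle point, and barriers count from the separated molecules. To reach a free energy of activation the electronic barrier is corrected for zero-point energy, for thermal enthalpy and, through minus the temperature times its change, for entropy. A correction of +14.2 kcal/mol leads from this step's barrier of 63.9 kcal/mol in electronic energy to 78.1 kcal/mol in free energy. +14.9 kcal/mol is the entropy term by itself: where two molecules moved and turned freely, one unit does so at the saddle point, and the rest has become vibration. 181 of this class's steps give a median correction of +13.7 kcal/mol; their middle four fifths span +12.1 kcal/mol to +15.3 kcal/mol; the step told here lies inside that range. For a further step of the class: its electronic barrier plus 13.7 kcal/mol, margin 1.6 kcal/mol: enough in at least four of five counted steps. Here: 77.6 kcal/mol by the sum, 78.1 kcal/mol by the calculation: 0.5 kcal/mol apart, inside the margin.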